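Good morning, everyone, and let us begin with what the forecaster had on the desk. It could see the structures, the bonds that change, the level, the medium and the question asked. It could see no number of the calculation: no energy, no length, no bond order. Sit in the same seat now and look at the step as drawn: `[CH2:7]=[S+:8][O-:3].CO/[CH:5]=[CH:4]/C=O>>CO[C@@H:5]1[CH2:7][S:8][O:3][C@H:4]1C=O`.

The step drawn here, read from left to right, is a 1,3-dipolar cycloaddition of a sulfine (a thiocarbonyl oxide) to an alkene.

Partner A is `[CH2:7]=[S+:8][O-:3]`, which bears O3, C7 and S8, and partner B is `CO/[CH:5]=[CH:4]/C=O`, which bears C4 and C5.

Read the drawing with me. What must form? C7-C5 is one new bond and O3-C4 is the other, which gives two new bonds and a ring of five atoms: C7, S8, O3, C4 and C5. What else can you read off? C7-S8 drops to a single bond, and C5-C4 drops to a single bond. S8 carries a plus charge and O3 a minus charge on the left, and both are neutral on the right. C5 bears the methoxy group and C4 bears the formyl group. You are looking at the exo transition state, in which the five reacting atoms form a ring.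

What would you guess from that alone? The forecaster reasoned that C7 should be the nucleophilic end of the dipole and that O3 should be a weak, hard end that bonds late. It reasoned that C5 would be the electrophilic site of the alkene, and that its methoxy group would soften that character. The forecaster expected C7-C5 to be clearly more formed at the transition state than O3-C4. It pictured O3-C4 as a bond dragged along by ring closure. The forecaster concluded with a length for each bond, and it expected O3-C4 to be noticeably the longer of the two.

And the height of the barrier? The forecaster thought the methoxy group would reduce the polar match with the carbon end of the dipole. From there it reasoned its way to one figure for the barrier above the complex of the two partners. What about the look of the transition state? The forecaster expected both forming bonds to stay well over bonded lengths, and it expected the partners to keep much of their original character. It concluded that the transition state would be central.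

Now open the calculation and take the same questions in turn. How long is the carbon-carbon contact? The optimised structure has C7-C5 measuring 1.91 Å at the transition state.

The forecast of 2.20 Å for C7-C5 was 0.29 Å too long.

And on the oxygen side? The same structure has O3-C4 measuring 2.46 Å.

The forecast of 2.50 Å for O3-C4 was 0.04 Å too long, which counts as a hit.

For scale, the ring has C7-C5 measuring 1.55 Å at the product end of the path and O3-C4 measuring 1.42 Å.

How far have the bonds come? Charges are IAO charges and bond orders are Wiberg bond orders in the IAO basis, at B3LYP-D3(BJ)/def2-SVP. The two forming bonds carry a bond order of 0.55 for C7-C5 at the transition state and a bond order of 0.23 for O3-C4. The bonds of the partners carry a bond order of 1.23 for C7-S8, a bond order of 1.30 for C5-C4 and a bond order of 1.21 for S8-O3. Put as progress, C7-C5 has made 56% of its change in bond order, and O3-C4 has made 24% of its change in bond order. On average the two forming bonds stand at 40% of their change in bond order.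

The blind forecast that the transition state would be central holds: the transition state is central.

That leaves the energies, and here is the footing for them: the level is ωB97M-V/def2-TZVP//B3LYP-D3(BJ)/def2-SVP in the gas phase and the energies are given in electronic energy, unless something else is named; a barrier is counted from the complex of the two partners. Which pairing of frontier orbitals has the narrower gap? The gap from the HOMO of partner A to the LUMO of partner B at B3LYP-D3(BJ)/def2-SVP, 5.9 eV, is larger than the gap from the HOMO of partner B to the LUMO of partner A at B3LYP-D3(BJ)/def2-SVP, 4.5 eV. Next, what does it cost to bend the two partners into shape, and what do they win back once they interact? The 14.9 kcal/mol of electronic energy to distort partner A, the 14.0 kcal/mol of electronic energy to distort partner B and the electronic interaction energy of -17.5 kcal/mol between them add up to the barrier of 11.4 kcal/mol in electronic energy above the separated molecules at B3LYP-D3(BJ)/def2-SVP in the gas phase. Across the whole step the path shows a reaction energy of -20.2 kcal/mol in electronic energy between the minima at the two ends of the path at ωB97M-V/def2-TZVP//B3LYP-D3(BJ)/def2-SVP in the gas phase.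

Finally, how high is the climb from the complex? The calculation gives a barrier of 29.3 kcal/mol in electronic energy above the complex of the two partners at ωB97M-V/def2-TZVP//B3LYP-D3(BJ)/def2-SVP in the gas phase.

The blind forecast of 16.0 kcal/mol for the barrier in electronic energy above the complex of the two partners at ωB97M-V/def2-TZVP//B3LYP-D3(BJ)/def2-SVP in the gas phase was 13.3 kcal/mol too low.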